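The forecaster thought at once of a carbon walking across the ring. Let us put the reactant `[H]/N=[C:1]1/C[C:6](N)=[C:5](C)/[C:3]1=[N:2]/[H]` on the board and follow that thought. We have a five-membered carbocycle with an imine on C1, an imine on C3, a methyl group on C5 and an amino group on C6. In the step C3-C1 breaks and C1-C6 forms. What comes out is `[H]/N=[C:1]1/C[C:6]1(N)[C:5](C)=[C:3]=[NH:2]`, a three-membered ring that holds C1 and C6, with C5, C3 and N2 hanging outside it as a cumulated chain.

The forecaster reasoned that the product would pay for its small ring and for the cumulated chain. It reasoned also that the amino group, now on a saturated carbon, would stop feeding the double bonds. The step was therefore expected to cost a great deal of energy, and the transition state was expected to look like the product. For the barrier the forecaster pictured a thermal skeletal rearrangement that breaks a carbon-carbon single bond with scant help. It thought that the amino group on C6 and the imine on C1 would ease the new bond somewhat, and that this would keep the barrier from climbing further. From the product-like look the forecaster inferred that the new bond should already be fairly short, while the old one should be clearly stretched.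

Now we turn to the optimised saddle point and begin with its geometry. Four of the five labelled atoms make up a ring there, and N2 stands outside it. In the calculation, the path has a single stage, and the saddle point carries a single imaginary frequency of 625i cm-1. We start with the closing bond, and the structure shows a C1-C6 distance of 1.82 Å at the transition state. On that contact: the forecast of 1.85 Å for C1-C6 was 0.03 Å too long, which counts as a hit. For reference, the same pair of atoms ends at a C1-C6 distance of 1.48 Å at the product end of the path. The opening bond starts from a C3-C1 distance of 1.52 Å at the reactant end of the path. At the top of the path we find a C3-C1 distance of 2.18 Å at the transition state. The forecast of 2.05 Å for C3-C1 was 0.13 Å too short, which counts as a hit.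

Next we ask how the electrons have moved, and a word on conventions comes in here: the charges are IAO charges and the bond orders are of Wiberg's kind, in the IAO basis, at B3LYP-D3(BJ)/def2-SVP. For the closing bond, C1-C6 has made 54% of its change in bond order at the transition state. For the opening bond, C3-C1 has made 72% of its change in bond order. Over the pair, the two forming and breaking bonds have made 63% of their change in bond order on average. As to where on the path this saddle point lies, the blind forecast that the transition state would be late holds: this is a late transition state. The chain outside the small ring has a C3-C5 bond order of 1.54 at the transition state and a C3-N2 bond order of 1.94, and the old ring double bond is left with a C6-C5 bond order of 1.10.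

That leaves the energies, and we fix our terms once: what follows is electronic energy at M06-2X/def2-TZVP on geometries from B3LYP-D3(BJ)/def2-SVP in the gas phase wherever nothing else is named, with each barrier counted from the minimum at the reactant end of the path. Between the two ends we get a reaction energy in electronic energy between the minima at the two ends of the path at M06-2X/def2-TZVP//B3LYP-D3(BJ)/def2-SVP in the gas phase that comes to 59.3 kcal/mol. The climb to the saddle point comes out as a barrier in electronic energy above the minimum at the reactant end of the path at M06-2X/def2-TZVP//B3LYP-D3(BJ)/def2-SVP in the gas phase that comes to 90.1 kcal/mol. For the height of this climb, the blind forecast of 55.0 kcal/mol for the barrier in electronic energy above the minimum at the reactant end of the path at M06-2X/def2-TZVP//B3LYP-D3(BJ)/def2-SVP in the gas phase was 35.1 kcal/mol too low.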